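Question: what does "the barrier" mean for the cycloaddition `Cl[c:5]1o[cH:1][cH:2][cH:3]1.CNC(=O)[CH:9]=[CH2:6]>>CNC(=O)[C@H:9]1[C@H:1]2O[C@:5](Cl)([CH:3]=[CH:2]2)[CH2:6]1`, and which numbers may be quoted for it?

Start from the drawn structures. In `Cl[c:5]1o[cH:1][cH:2][cH:3]1` the chlorine sits on C5, next to the ring oxygen, while the other carbon beside the oxygen, C1, bears only hydrogen. In `CNC(=O)[CH:9]=[CH2:6]` the methylamide carbonyl group hangs on C9, and C6 is a plain methylene end. Two bonds form, C5-C6 and C1-C9. C5-C3, C2-C1 and C6-C9 each drop to a single bond, and C3-C2 rises to a double bond. The reacting atoms make a ring of six atoms at the transition state, which is exo with the amide s-cis. The product is `CNC(=O)[C@@H]1C[C@@]2(Cl)C=C[C@@H]1O2`.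

The forecaster reasoned that the amide carbonyl should ease the approach, though it judged a secondary amide a weaker helper than an ester or a nitrile. The chlorine was expected to shift the barrier only slightly. The forecaster thought the furan ring a reluctant diene, since it would give up its cyclic stabilisation. For the reaction energy, the forecaster argued that trading two pi bonds for two sigma bonds should release energy, but that the lost stabilisation and the bridged bicycle would take back a good part of it.

Now a convention is needed: barriers are counted from the separated molecules; unless something else is named they are given in electronic energy, in the gas phase, at ωB97M-V/def2-TZVP//B3LYP-D3(BJ)/def2-SVP. The calculation finds a 19.8 kcal/mol barrier in electronic energy above the separated molecules at ωB97M-V/def2-TZVP//B3LYP-D3(BJ)/def2-SVP in the gas phase. On the height of the saddle point, the blind forecast of 21.0 kcal/mol for the barrier in electronic energy above the separated molecules at ωB97M-V/def2-TZVP//B3LYP-D3(BJ)/def2-SVP in the gas phase came out 1.2 kcal/mol too high, which counts as a hit. The product side lies at a -19.7 kcal/mol reaction energy in electronic energy between the separate, relaxed molecules of the two sides at ωB97M-V/def2-TZVP//B3LYP-D3(BJ)/def2-SVP in the gas phase. The blind forecast of -13.0 kcal/mol for the reaction energy in electronic energy between the separate, relaxed molecules of the two sides at ωB97M-V/def2-TZVP//B3LYP-D3(BJ)/def2-SVP in the gas phase came out 6.7 kcal/mol too high.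

Next, the kind of energy. With vibrational ground states included, going from electronic energy to electronic energy with zero-point energy at B3LYP-D3(BJ)/def2-SVP in the gas phase raises the barrier, counted from the separated molecules, by 1.1 kcal/mol. The enthalpy of activation is the difference in heat content between the saddle point and the reactants, thermal terms included. For this step, going from electronic energy to enthalpy at B3LYP-D3(BJ)/def2-SVP in the gas phase moves the barrier, counted from the separated molecules, by 0.5 kcal/mol, which counts as about the same. The harmonic free energy yields a 34.2 kcal/mol barrier in free energy (harmonic, 1 atm) above the separated molecules at ωB97M-V/def2-TZVP//B3LYP-D3(BJ)/def2-SVP in the gas phase. Treating the low modes differently leads to a 34.8 kcal/mol barrier in free energy (low modes after Grimme, 1 atm) above the separated molecules at ωB97M-V/def2-TZVP//B3LYP-D3(BJ)/def2-SVP in the gas phase. Changing the standard state as well leaves a 32.9 kcal/mol barrier in free energy (low modes after Grimme, 1 M) above the separated molecules at ωB97M-V/def2-TZVP//B3LYP-D3(BJ)/def2-SVP in the gas phase.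

Finally, the level of theory: with the saddle point and the minima on both sides kept as optimised at B3LYP-D3(BJ)/def2-SVP, the barrier in electronic energy above the separated molecules in the gas phase comes to 16.3 kcal/mol at B3LYP-D3(BJ)/def2-SVP, 20.4 kcal/mol at B3LYP-D3(BJ)/def2-TZVP, 18.8 kcal/mol at ωB97X-D/def2-SVP, 22.6 kcal/mol at ωB97X-D/def2-TZVP and 19.8 kcal/mol at ωB97M-V/def2-TZVP. Keeping the functional and changing the basis, set against B3LYP-D3(BJ)/def2-SVP, B3LYP-D3(BJ)/def2-TZVP//B3LYP-D3(BJ)/def2-SVP raises the barrier, counted from the separated molecules, by 4.0 kcal/mol, both in electronic energy in the gas phase. Changing the functional alone, set against B3LYP-D3(BJ)/def2-SVP, ωB97X-D/def2-SVP//B3LYP-D3(BJ)/def2-SVP raises the barrier, counted from the separated molecules, by 2.5 kcal/mol, both in electronic energy in the gas phase. Changing both, set against B3LYP-D3(BJ)/def2-SVP, ωB97X-D/def2-TZVP//B3LYP-D3(BJ)/def2-SVP raises the barrier, counted from the separated molecules, by 6.3 kcal/mol, both in electronic energy in the gas phase.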